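At the reactant end of the path, before any bond has started to change, there is one molecule, `CN1[CH2:4][C:8]([Si](C)(C)C)=[C:9](C)[CH2:5]1`, built on a five-membered ring of four carbons and one nitrogen. The step as drawn is `CN1[CH2:4][C:8]([Si](C)(C)C)=[C:9](C)[CH2:5]1>>Cn1[cH:4][c:8]([Si](C)(C)C)[c:9](C)[cH:5]1.[H][H]`. The step drawn here, read from left to right, is a loss of dihydrogen from a five-membered ring (a 1,4-elimination across the ring).

Going round the ring from the nitrogen, the atoms are C4, C8, C9 and C5, and C5 is bonded back to the nitrogen. The nitrogen carries a methyl group and no hydrogen. C4 and C5 are methylene carbons, and each is bonded to the ring nitrogen. H4 is one of the two hydrogens on C4, and H5 is one of the two hydrogens on C5. The remaining two ring carbons, C8 and C9, are joined by the one double bond of the reactant. C8 bears a trimethylsilyl group, attached through silicon, and C9 bears a methyl group. C4 therefore stands next to the silyl-bearing carbon, and C5 stands next to the methyl-bearing carbon, so the two methylene ends of the ring have different neighbours.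

Two bonds break and one forms. H4-C4 breaks, C5-H5 breaks, and H4-H5 forms, which gives a free molecule of dihydrogen, `[H][H]`. The two departing hydrogens start on carbons that are not bonded to each other: C4 and C5 are linked through the nitrogen on one side of the ring and through C8 and C9 on the other. Each of these two carbons keeps its remaining hydrogen. Within the ring, written with alternating bonds, C4-C8 rises to a double bond, C9-C5 rises to a double bond, and C8-C9 drops to a single bond. The ring product is the pyrrole `C[c:9]1[cH:5]n(C)[cH:4][c:8]1[Si](C)(C)C`. It carries the same three groups in the same places: the methyl group on the nitrogen, the trimethylsilyl group on C8 and the methyl group on C9. No bond to the nitrogen is drawn as forming or breaking in this step.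

Counted from the minimum at the reactant end of the path, the energies are electronic, at B3LYP-D3(BJ)/def2-SVP in the gas phase; how far a bond has come is measured by the share made of its change in Wiberg bond order from end to end of the path. The step has a barrier of 44.8 kcal/mol and a reaction energy of +2.2 kcal/mol. At the saddle point H4-H5 measures 1.12 Å (bond order 0.39), H4-C4 measures 1.50 Å (bond order 0.48) and C5-H5 measures 1.51 Å (bond order 0.48). 45%: so far, on the mean, the three forming and breaking bonds have come at the saddle point; over 189 steps of the class, computed alike, the median is 47%, and the middle eight tenths run from 45% to 55%: this step lies at the lower edge of that span, within a point of its end. These steps split at their median reaction energy, +10.5 kcal/mol: the less uphill half has its saddle points at a median of 45%, the other half at 48%: in this class the bonds have come less far at the saddle points of the less uphill steps; this step is of the less uphill half. Three classes, computed alike and ordered by their median reaction energies, each with that median and, behind it, the median of how far the bonds have come at its saddle points: a gas-phase four-centre addition of a single alcohol molecule across the two carbons of a ketene, 30 steps: -38.7 kcal/mol, 46%; a six-electron ring closure of a dienylketene to a cyclohexa-2,4-dienone, 176 steps: -29.4 kcal/mol, 26%; this step's class, 189 steps: +10.5 kcal/mol, 47%. Within 8 points of the median of this step's class: there lie eight of ten or more of its steps, and so much a next step of the class has to allow for; less far the less uphill that next step is.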